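Start with the groups, straight off the drawing: `COC(=O)[N-:9]/[N+:2](C)=[N:5]/C.C1C[CH:7]=[CH:3]O1>>COC(=O)[N:9]1[N:2](C)[N:5](C)[C@@H:3]2OCC[C@H:7]12`. N9 carries the ester group and a formal negative charge. N2, the middle nitrogen, carries a methyl group and a formal positive charge. N5, the other end of the dipole, carries a methyl group and is double-bonded to N2. On the alkene, C3 is bonded to the ring oxygen and C7 to a ring methylene, in a ring of five atoms. N5-C3 and N9-C7 are the two bonds that form, so a new ring of five atoms closes, fused to the oxygen ring at C3 and C7.

As drawn, from left to right, this step is a 1,3-dipolar cycloaddition of an azimine to an alkene.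

The forecaster judged the dipole stable and well delocalized, and it judged the cyclic alkene unactivated apart from its donor oxygen. The forecaster expected some cost from the substituted central region of the dipole. The forecaster also expected a clearly downhill step because two sigma bonds would replace two pi bonds and the charge separation would be removed. It expected the weak nitrogen-nitrogen single bonds and the fused bicycle to temper that.

How high is the climb, then? For the energies, the level is ωB97M-V/def2-TZVP//B3LYP-D3(BJ)/def2-SVP in the gas phase and the energies are given in electronic energy, unless something else is named; a barrier is counted from the separated molecules. The bare count comes out as a barrier of 10.6 kcal/mol in electronic energy above the separated molecules at ωB97M-V/def2-TZVP//B3LYP-D3(BJ)/def2-SVP in the gas phase. The blind forecast of 20.0 kcal/mol for the barrier in electronic energy above the separated molecules at ωB97M-V/def2-TZVP//B3LYP-D3(BJ)/def2-SVP in the gas phase lies 9.4 kcal/mol over the calculated value.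

Now up the ladder of energy kinds. Next comes a barrier of 12.0 kcal/mol in electronic energy with zero-point energy above the separated molecules at ωB97M-V/def2-TZVP//B3LYP-D3(BJ)/def2-SVP in the gas phase. The enthalpy rung has a barrier of 11.2 kcal/mol in enthalpy above the separated molecules at ωB97M-V/def2-TZVP//B3LYP-D3(BJ)/def2-SVP in the gas phase. The free-energy rung has a barrier of 25.8 kcal/mol in free energy (harmonic, 1 atm) above the separated molecules at ωB97M-V/def2-TZVP//B3LYP-D3(BJ)/def2-SVP in the gas phase. Treating the low modes after Grimme gives a barrier of 26.0 kcal/mol in free energy (low modes after Grimme, 1 atm) above the separated molecules at ωB97M-V/def2-TZVP//B3LYP-D3(BJ)/def2-SVP in the gas phase.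

A standard state fixes the concentration at which each species is counted: a dissolved species is taken at unit molarity, a gas at unit pressure. The molar state with the harmonic treatment gives a barrier of 23.9 kcal/mol in free energy (harmonic, 1 M) above the separated molecules at ωB97M-V/def2-TZVP//B3LYP-D3(BJ)/def2-SVP in the gas phase. The molar state with the Grimme treatment gives a barrier of 24.1 kcal/mol in free energy (low modes after Grimme, 1 M) above the separated molecules at ωB97M-V/def2-TZVP//B3LYP-D3(BJ)/def2-SVP in the gas phase.

From where does the count start? Counted from the complex of the two partners the barrier in electronic energy at B3LYP-D3(BJ)/def2-SVP in the gas phase is 12.9 kcal/mol higher than counted from the separated molecules. One caution: in a basis of this size each partner borrows the other's basis functions once the two are close, which lowers the complex and the transition state by a few kcal/mol against the separated molecules (basis-set superposition). The bare count has a barrier of 20.2 kcal/mol in electronic energy above the complex of the two partners at ωB97M-V/def2-TZVP//B3LYP-D3(BJ)/def2-SVP in the gas phase. The free-energy count has a barrier of 22.9 kcal/mol in free energy (harmonic, 1 atm) above the complex of the two partners at ωB97M-V/def2-TZVP//B3LYP-D3(BJ)/def2-SVP in the gas phase.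

Last, where the step leads. The path has a reaction energy of -38.0 kcal/mol in electronic energy between the minima at the two ends of the path at ωB97M-V/def2-TZVP//B3LYP-D3(BJ)/def2-SVP in the gas phase. The geometry method has a reaction energy of -33.1 kcal/mol in electronic energy between the minima at the two ends of the path at B3LYP-D3(BJ)/def2-SVP in the gas phase. The free molecules have a reaction energy of -50.0 kcal/mol in electronic energy between the separate, relaxed molecules of the two sides at ωB97M-V/def2-TZVP//B3LYP-D3(BJ)/def2-SVP in the gas phase. The blind forecast of -25.0 kcal/mol for the reaction energy in electronic energy between the separate, relaxed molecules of the two sides at ωB97M-V/def2-TZVP//B3LYP-D3(BJ)/def2-SVP in the gas phase lies 25.0 kcal/mol over the calculated value.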